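What do the drawn structures say before any energy is asked for? In `COC(=O)[C:2](C#N)=[N+:9]=[N-:5]` the carbon C2 carries a methyl ester group and a cyano group and is joined to N9, which is joined to the terminal N5. In `CS[CH:8]=[CH2:6]` the methylthio group stands on C8, and C6 is the methylene end. C2-C6 forms and N5-C8 forms, which gives the ring of `COC(=O)[C@@:2]1(C#N)[N:9]=[N:5][C@@H:8](SC)[CH2:6]1`. At the transition state the reacting atoms form a ring of five atoms, with the ester carbonyl group s-cis to the reacting C2-N9 double bond.

The forecaster reasoned that ester and cyano make the diazo partner electron-poor, and it reasoned that the sulfur lone pair makes C6 nucleophilic. Such a pairing should bring the barrier under that of a plain alkene. The forecaster thought that lost conjugation at C2 would add something back to the barrier and take something from the energy released. With two new single bonds formed and none broken, it expected a strongly downhill step.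

Which convention do the energies follow? Here barriers are counted from the separated molecules; unless something else is named they are given in electronic energy, in the gas phase, at ωB97M-V/def2-TZVP//B3LYP-D3(BJ)/def2-SVP. On these terms the saddle point has a 22.7 kcal/mol barrier in electronic energy above the separated molecules at ωB97M-V/def2-TZVP//B3LYP-D3(BJ)/def2-SVP in the gas phase. On the height, the blind forecast of 13.0 kcal/mol for the barrier in electronic energy above the separated molecules at ωB97M-V/def2-TZVP//B3LYP-D3(BJ)/def2-SVP in the gas phase lies 9.7 kcal/mol under the calculated value. Between the two sides the calculation finds a -27.8 kcal/mol reaction energy in electronic energy between the separate, relaxed molecules of the two sides at ωB97M-V/def2-TZVP//B3LYP-D3(BJ)/def2-SVP in the gas phase. The blind forecast of -33.0 kcal/mol for the reaction energy in electronic energy between the separate, relaxed molecules of the two sides at ωB97M-V/def2-TZVP//B3LYP-D3(BJ)/def2-SVP in the gas phase lies 5.2 kcal/mol under the calculated value.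

What does each further kind of energy do to the number? With vibrations counted, going from electronic energy to electronic energy with zero-point energy at B3LYP-D3(BJ)/def2-SVP in the gas phase raises the barrier, counted from the separated molecules, by 1.2 kcal/mol. One kind further, going from electronic energy to enthalpy at B3LYP-D3(BJ)/def2-SVP in the gas phase moves the barrier, counted from the separated molecules, by 0.6 kcal/mol, which counts as about the same. Then the free energy: going from electronic energy to free energy (harmonic, 1 atm) at B3LYP-D3(BJ)/def2-SVP in the gas phase raises the barrier, counted from the separated molecules, by 14.2 kcal/mol. How are soft vibrations handled? After Grimme, each vibration's entropy lies between that of a harmonic oscillator and that of a free rotor, closer to the rotor the softer the vibration, while zero-point energy and enthalpy stay harmonic. Treated this way, going from electronic energy to free energy (low modes after Grimme, 1 atm) at B3LYP-D3(BJ)/def2-SVP in the gas phase raises the barrier, counted from the separated molecules, by 14.9 kcal/mol. And the standard state? The harmonic treatment yields a 35.0 kcal/mol barrier in free energy (harmonic, 1 M) above the separated molecules at ωB97M-V/def2-TZVP//B3LYP-D3(BJ)/def2-SVP in the gas phase.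

From where else can one count? The two partners form a complex, and from it the same saddle point has a 27.8 kcal/mol barrier in electronic energy above the complex of the two partners at ωB97M-V/def2-TZVP//B3LYP-D3(BJ)/def2-SVP in the gas phase.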